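Two bonds have to break in `FC(F)c1ccc([C:8]2=[CH:5][C:1](=[O:6])[C:10](=[O:9])[O:2]2)cc1>>FC(F)c1ccc([C:8]([CH:5]=[C:1]=[O:6])=[O:2])cc1.[C-:10]#[O+:9]`: O2-C10 and C10-C1. And what has to be made? Look at the two sides and you will find no bond between atoms that were apart in the reactant. The ring of the reactant has five atoms, O2, C8, C5, C1 and C10, and you can see it open. C8 also carries the aryl ring with its difluoromethyl group. What leaves? C10 with O9 attached. In the open chain that remains, C5-C8 drops to a single bond, while C1-C5 and O2-C8 each rise to a double bond; in the piece that leaves, C10-O9 rises to a triple bond.

As drawn, from left to right, this step is a loss of carbon monoxide from a furan-2,3-dione to an alpha-oxoketene.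

You find the saddle point and the minima on both sides by optimisation at B3LYP-D3(BJ)/def2-SVP, in the gas phase; each other level is a single point on those geometries. Now two questions stand open for you. How high is the barrier to this ring opening? And how far does that number differ from one level to the next?

What follows is electronic energy at B3LYP-D3(BJ)/def2-SVP in the gas phase wherever nothing else is named, with each barrier counted from the reactant at its lowest located minimum.

What does each level do to the barrier? Take the dispersion term on its own: at B3LYP-D3(BJ)/def2-SVP, in electronic energy, the D3(BJ) dispersion term moves the barrier, counted from the reactant at its lowest located minimum, by 0.3 kcal/mol, which counts as about the same. Next, the basis set: set against B3LYP-D3(BJ)/def2-SVP, B3LYP-D3(BJ)/6-31G(d)//B3LYP-D3(BJ)/def2-SVP moves the barrier, counted from the reactant at its lowest located minimum, by 0.9 kcal/mol, which counts as about the same, both in electronic energy in the gas phase. Then comes a level with another functional on that same basis set: set against B3LYP-D3(BJ)/def2-SVP, M06-2X/6-31G(d)//B3LYP-D3(BJ)/def2-SVP raises the barrier, counted from the reactant at its lowest located minimum, by 2.6 kcal/mol, both in electronic energy in the gas phase. The last level pairs a third functional with the basis set of the geometry's own level: set against B3LYP-D3(BJ)/def2-SVP, ωB97X-D/def2-SVP//B3LYP-D3(BJ)/def2-SVP raises the barrier, counted from the reactant at its lowest located minimum, by 4.6 kcal/mol, both in electronic energy in the gas phase.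

And the barriers themselves? In the calculation, on the geometries optimised at B3LYP-D3(BJ)/def2-SVP, the saddle point's and those of the minima on both sides, the barrier in electronic energy above the reactant at its lowest located minimum in the gas phase comes to 28.1 kcal/mol at B3LYP-D3(BJ)/def2-SVP, 28.4 kcal/mol at B3LYP/def2-SVP, 27.2 kcal/mol at B3LYP-D3(BJ)/6-31G(d), 30.7 kcal/mol at M06-2X/6-31G(d) and 32.7 kcal/mol at ωB97X-D/def2-SVP.

Now the reaction energies, in that same sequence. The step carries a 22.0 kcal/mol reaction energy in electronic energy between the separate, relaxed molecules of the two sides at B3LYP-D3(BJ)/def2-SVP in the gas phase. Beside it stands a 19.0 kcal/mol reaction energy in electronic energy between the separate, relaxed molecules of the two sides at B3LYP/def2-SVP//B3LYP-D3(BJ)/def2-SVP in the gas phase. Next you have a 22.3 kcal/mol reaction energy in electronic energy between the separate, relaxed molecules of the two sides at B3LYP-D3(BJ)/6-31G(d)//B3LYP-D3(BJ)/def2-SVP in the gas phase. Then comes a 19.9 kcal/mol reaction energy in electronic energy between the separate, relaxed molecules of the two sides at M06-2X/6-31G(d)//B3LYP-D3(BJ)/def2-SVP in the gas phase. The series closes with a 22.1 kcal/mol reaction energy in electronic energy between the separate, relaxed molecules of the two sides at ωB97X-D/def2-SVP//B3LYP-D3(BJ)/def2-SVP in the gas phase.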